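Student: What happens when this molecule closes its ring, and how high is the barrier on the way?

Tutor: Let us start with the bonds, whose atoms carry the labels in `C1CC1[C:8](=[O:7])[N-:4][N+:1]#[C:2]C1CC1>>C1CC1[c:8]1[o:7][c:2](C2CC2)[n:1][n:4]1`. One bond has to be made, C2-O7, and no bond is drawn as breaking. Other bonds change in the drawing as well: C8-O7 drops to a single bond, N4-C8 rises to a double bond, and C2-N1 goes from a triple bond to a double bond.

As drawn, from left to right, this step is a ring closure of an N-acyl nitrile imine to a 1,3,4-oxadiazole.

Now read the two ends slowly. On the left stands `C1CC1[C:8](=[O:7])[N-:4][N+:1]#[C:2]C1CC1`, an open chain. C8 bears a cyclopropyl group and the carbonyl oxygen O7, and it is bonded to N4. N4 carries a formal negative charge and is bonded to N1, which carries a formal positive charge. N1 is triple-bonded to C2, and C2 bears the second cyclopropyl group. The chain O7, C8, N4, N1, C2 has two unbonded end atoms, so joining them closes a ring.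

On the right stands `C1CC1[c:8]1[n:4][n:1][c:2](C2CC2)[o:7]1`, which has a five-membered ring of one oxygen, two nitrogens and two carbons, and no formal charges. Each ring carbon bears a cyclopropyl group. In that ring, O7 sits between C2 and C8, N1 is bonded to C2, and N4 is bonded to C8.

We can now follow the path, and two conventions come with it. Unless something else is named, barriers are counted from the minimum at the reactant end of the path and given in electronic energy, in the gas phase, at B3LYP-D3(BJ)/def2-SVP. By bond order is meant the Wiberg bond order in the IAO basis.

Begin with C2-O7, the bond to watch. 25% of the way along the stretch of the path in which the bonds change, the electronic energy at B3LYP-D3(BJ)/def2-SVP in the gas phase lies 5.2 kcal/mol above the minimum at the reactant end of the path; C2-O7 measures 2.33 Å (bond order 0.20).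

Where does the transition state lie? The transition state lies at 27% of the stretch of the path in which the bonds change.

Is that early or late? Judged by how far the bond change has come at the transition state, 16% (under 40% early, over 60% late), the transition state is early; the per cent of the stretch says where it lies on the way, which is another measure.

How high is the climb to it? The calculation finds a 5.2 kcal/mol barrier at B3LYP-D3(BJ)/def2-SVP in the gas phase, in electronic energy, above the minimum at the reactant end of the path, and beside it stands a 3.4 kcal/mol barrier at ωB97M-V/def2-TZVP//B3LYP-D3(BJ)/def2-SVP in the gas phase, in electronic energy, above the minimum at the reactant end of the path.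

The path runs in one stage.

How far along is C2-O7 at the midpoint of the stretch? 50% of the way along the stretch of the path in which the bonds change, the electronic energy at B3LYP-D3(BJ)/def2-SVP in the gas phase lies 3.2 kcal/mol above the minimum at the reactant end of the path; C2-O7 measures 2.05 Å (bond order 0.40). At 50% of that stretch the path is not yet at its end: the energy there lies 34.4 kcal/mol above the minimum at the product end of the path. The calculation gives a reaction energy of -31.2 kcal/mol at B3LYP-D3(BJ)/def2-SVP in the gas phase, in electronic energy, between the minima at the two ends of the path. This step's reaction energy is better taken from ωB97M-V/def2-TZVP, which on the same geometries gives -39.6 kcal/mol.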